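`OC/[CH:4]=[CH:8]/[CH2:3][O:7][C:6](C(F)(F)F)=[NH:5]`

Two bonds define this step. N5-C4 forms and O7-C3 breaks, and the four bonds between them are redrawn. C6-O7 rises to a double bond, C3-C8 rises to a double bond, N5-C6 drops to a single bond and C8-C4 drops to a single bond. The starting material `[NH:5]=[C:6]([O:7][CH2:3]/[CH:8]=[CH:4]/CO)C(F)(F)F` carries an imidate group whose oxygen O7 is attached to the allylic methylene C3; the imine nitrogen N5 stands at the other end of that group. The product `[CH2:3]=[CH:8][C@@H:4](CO)[NH:5][C:6](=[O:7])C(F)(F)F` is a trifluoroacetamide whose nitrogen is attached to C4, next to a terminal vinyl group made of C8 and C3. The hydroxymethyl group on C4 and the trifluoromethyl group on C6 are unchanged as drawn. With labels the step is written `OC/[CH:4]=[CH:8]/[CH2:3][O:7][C:6](C(F)(F)F)=[NH:5]>>OC[C@@H:4]([NH:5][C:6](C(F)(F)F)=[O:7])[CH:8]=[CH2:3]`. At the saddle point the reacting atoms N5, C6, O7, C3, C8 and C4 form a ring of six atoms, in a chair shape.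

The saddle point and the minima on both sides of it were optimised at B3LYP-D3(BJ)/def2-SVP, and every other level treated below is a single point on those structures. What remains open is a matter of numbers. How does the barrier of this one step respond when the dispersion term is left out, when the basis set is exchanged, and when another functional is used? As to conventions, the level is B3LYP-D3(BJ)/def2-SVP in the gas phase and the energies are given in electronic energy, unless something else is named; a barrier is counted from the minimum at the reactant end of the path.

The shifts are taken from the level of the geometries outward, beginning with its closest relatives by name. In electronic energy in the gas phase, the change from B3LYP-D3(BJ)/def2-SVP to B3LYP/def2-SVP//B3LYP-D3(BJ)/def2-SVP raises the barrier, counted from the minimum at the reactant end of the path, by 3.5 kcal/mol. With the dispersion term kept and the basis set exchanged, in electronic energy in the gas phase, the change from B3LYP-D3(BJ)/def2-SVP to B3LYP-D3(BJ)/6-31G(d)//B3LYP-D3(BJ)/def2-SVP moves the barrier, counted from the minimum at the reactant end of the path, by 0.9 kcal/mol, which counts as about the same. Next come the two levels built on a different functional. In electronic energy in the gas phase, the change from B3LYP-D3(BJ)/def2-SVP to M06-2X/6-31G(d)//B3LYP-D3(BJ)/def2-SVP raises the barrier, counted from the minimum at the reactant end of the path, by 7.4 kcal/mol. In electronic energy in the gas phase, the change from B3LYP-D3(BJ)/def2-SVP to M06-2X/def2-TZVP//B3LYP-D3(BJ)/def2-SVP raises the barrier, counted from the minimum at the reactant end of the path, by 8.5 kcal/mol. For the remaining level, in electronic energy in the gas phase, the change from B3LYP-D3(BJ)/def2-SVP to ωB97X-D/def2-TZVP//B3LYP-D3(BJ)/def2-SVP raises the barrier, counted from the minimum at the reactant end of the path, by 7.1 kcal/mol.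

What, then, are the barriers themselves for this chair saddle point, in the same order of levels? In full, keeping the structures of the saddle point and of the minima on both sides as B3LYP-D3(BJ)/def2-SVP gave them, the barrier in electronic energy above the minimum at the reactant end of the path in the gas phase is 28.1 kcal/mol at B3LYP-D3(BJ)/def2-SVP, 31.6 kcal/mol at B3LYP/def2-SVP, 27.2 kcal/mol at B3LYP-D3(BJ)/6-31G(d), 35.6 kcal/mol at M06-2X/6-31G(d), 36.6 kcal/mol at M06-2X/def2-TZVP and 35.2 kcal/mol at ωB97X-D/def2-TZVP.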